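`CC1C[CH:8](C)[C:3](=O)[CH:2]=[C:5]1O>>CC1C[CH:8](C)[C:5]1(O)[CH:2]=[C:3]=O` is drawn as a ring contraction. On the way to the transition state, is it the vinylic carbon between the ketone carbonyl and the enol carbon whose charge changes by the greatest amount?

The reactant `CC1C[CH:8](C)[C:3](=O)[CH:2]=[C:5]1O` is a six-membered ring with a ketone, an enol hydroxyl group and two methyl groups. The product `CC1C[CH:8](C)[C:5]1(O)[CH:2]=[C:3]=O` is a four-membered ring whose hydroxyl-bearing carbon holds a ketene side chain. C8-C5 forms and C8-C3 breaks.

Atom by atom, the IAO charge, at B3LYP-D3(BJ)/def2-SVP, in e at the reactant end of the path, then at the transition state, then at the product end: C8 -0.13, -0.22, -0.11; C3 0.35, 0.38, 0.42; C2 -0.30, -0.41, -0.39; C5 0.26, 0.32, 0.23.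

C2 is the ring carbon with one hydrogen that lies between the carbonyl carbon C3 and the hydroxyl-bearing carbon C5, and in the calculation among the labelled atoms C2 has become more negative by 0.11 e on the way to the transition state, more than any other. Signs left aside, there is more charge on the labelled atoms at the transition state than at the reactant end of the path or at the product end.

Bond by bond, the Wiberg order (IAO basis, at B3LYP-D3(BJ)/def2-SVP) at the reactant end of the path, the transition state, the product end: C8-C5 0.00, 0.39, 0.95; C8-C3 0.95, 0.29, 0.00; C3-C2 1.09, 1.52, 1.71; C5-C2 1.67, 1.11, 0.97.

C8 is the methyl-bearing ring carbon next to the carbonyl group; its bond to the carbonyl carbon is C8-C3 and its bond to the hydroxyl-bearing carbon is C8-C5. According to the computed bond orders, at the transition state C8-C3, which breaks, has gone through 69% of its change in bond order, the most among the bonds that form or break, and C8-C5, which forms, through 42%, the least. The transition state has a single imaginary frequency of 479i cm-1; of the stretching of the two forming and breaking bonds in that mode C8-C3 makes up the largest share, 78%.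

C2 ends both the drawn double bond of the enol, C5-C2, and the single bond to the carbonyl carbon, C3-C2. The Wiberg orders of an atom's own changing bonds, summed at the reactant end of the path, then at the transition state, then at the product end: C2 (C3-C2 and C5-C2): 2.76, 2.63, 2.68, with a value at the transition state that is neither its lowest nor its highest by as much as 0.10.

For this migration of C8 from the carbonyl carbon to the enol carbon the calculation gives a barrier in electronic energy above the minimum at the reactant end of the path at ωB97M-V/def2-TZVP//B3LYP-D3(BJ)/def2-SVP in the gas phase that comes to 84.3 kcal/mol.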